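What can be read off the drawn structures before any calculation? Both open chains, `C/[C:1](N)=[C:2](C)/[C:9](C)=[N:3]/N` and `C/[N:3]=[C:9](C)/[C:2](C)=[C:1](/C)N`, run through C1, C2, C9 and N3. C1 carries a methyl group and an amino group, while C2 and C9 carry a methyl group each. The one change sits on N3, a reacting atom: an amino group in the amino member, a methyl group in the methyl member. C1-N3 is the new bond, and it closes a ring of four atoms, giving `C[C:9]1=[C:2](C)[C:1](C)(N)[N:3]1N` and `C[C:9]1=[C:2](C)[C:1](C)(N)[N:3]1C`. C2-C1 drops to a single bond, C9-C2 rises to a double bond and C9-N3 drops to a single bond.

What might that group on N3 do? The forecaster reasoned that the lone pair of the amino group would feed into the carbon-nitrogen double bond and through it into the chain. It reasoned that ring closure would force N3 to pyramidalize, and that this delocalization would be lost on the way to the transition state. The forecaster argued that two lone pairs side by side in a small ring would further disfavor closure. It thought that a methyl group would have no such conjugation to lose and no such repulsion to suffer. The forecaster expected the methyl member to have the lower barrier and guessed the size of the gap.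

Barriers are counted from the minimum at the reactant end of the path; unless something else is named they are given in electronic energy, in the gas phase, at ωB97M-V/def2-TZVP//B3LYP-D3(BJ)/def2-SVP. The blind forecast that the methyl member would have the lower barrier does not hold: the barrier in electronic energy above the minimum at the reactant end of the path at ωB97M-V/def2-TZVP//B3LYP-D3(BJ)/def2-SVP in the gas phase for the amino member, 41.0 kcal/mol, is lower than that for the methyl member, 43.0 kcal/mol. On the size of the gap, the blind forecast of 2.5 kcal/mol for the gap by which the methyl member would lie below the other, both barriers taken in electronic energy above the minimum at the reactant end of the path at ωB97M-V/def2-TZVP//B3LYP-D3(BJ)/def2-SVP in the gas phase, came out 4.5 kcal/mol too large.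

What separates the two barriers, read from one member to the other? The barrier in electronic energy above the minimum at the reactant end of the path at ωB97M-V/def2-TZVP//B3LYP-D3(BJ)/def2-SVP in the gas phase of the amino member lies 2.0 kcal/mol below that of the methyl member. And what does the method used for the geometries give? The amino member shows a barrier of 41.1 kcal/mol in electronic energy above the minimum at the reactant end of the path at B3LYP-D3(BJ)/def2-SVP in the gas phase for the amino member. The methyl member shows a barrier of 43.5 kcal/mol in electronic energy above the minimum at the reactant end of the path at B3LYP-D3(BJ)/def2-SVP in the gas phase for the methyl member.

A barrier is one number, and the transition states still have to be examined. The charges are IAO charges and the bond orders are of Wiberg's kind, in the IAO basis, at B3LYP-D3(BJ)/def2-SVP. The group was changed on N3, and the bond that reaches N3 is C1-N3. How far has it come in each member? The share of its change in bond order that C1-N3 has made at the transition state of the amino member, 39%, is larger than that at the transition state of the methyl member, 32%. Where do the two transition states stand on their paths? The transition state is early in both members. And where does each path end? The reaction energy in electronic energy between the minima at the two ends of the path at ωB97M-V/def2-TZVP//B3LYP-D3(BJ)/def2-SVP in the gas phase for the methyl member, 15.5 kcal/mol, is lower than that for the amino member, 17.1 kcal/mol.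

That leaves the two ends of the new bond. What charge sits on N3, the atom that carries the changed group? The charge on N3 at the transition state of the amino member, -0.27 e, is more positive than that at the transition state of the methyl member, -0.39 e. What sits on C1, at the other end? The charge on C1 at the transition state of the amino member, 0.21 e, is more negative than that at the transition state of the methyl member, 0.28 e. Does the charge on C1 at the transition state go along with the barrier in this pair?

In this pair the lower barrier in electronic energy above the minimum at the reactant end of the path at ωB97M-V/def2-TZVP//B3LYP-D3(BJ)/def2-SVP in the gas phase goes with the less positive charge on C1 at the transition state.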